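A: Take `O=[N+]([O-])c1ccc(-c2cnc[c:3]([N:7]=[N+:8]=[N-:4])[n:1]2)cc1>>O=[N+]([O-])c1ccc(-c2cnc[c:3]3[n:7][n:8][n:4][n:1]23)cc1`. The forecaster pictured at once the lone pair on N1 attacking N4, the far end of the azide, with the azide bending as it swings round.

B: What can be read off the drawing alone?

A: N1 stands in the six-membered ring beside C3, and C3 carries the azide through N7. The new bond is N1-N4. The product has a five-membered ring fused to the six-membered one, and the para-nitrophenyl group stands on the ring carbon next to N1.

B: Give the step its name.

A: The step drawn here, read from left to right, is an azide-tetrazole ring closure.

B: How did the forecaster get from that drawing to a barrier?

A: The forecaster reasoned that two things would set the height: how readily N1 could give electrons to the azide, and what bending the azide would cost. It argued that the second ring nitrogen and the nitrophenyl group would both pull density from N1 and make it a weaker nucleophile. Those groups should push the barrier up, and the forecaster judged that the preorganized geometry would spare the closure any further hindrance.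

B: And the shape of the saddle point?

A: The forecaster pictured the azide noticeably bent and N4 swung toward N1, at a distance still beyond a single bond. It reasoned that bond formation and bending would both be partway along at that point, and that the transition state would be central.

B: Now the calculation. What does the path look like?

A: The path has a single stage. Its transition state carries a single imaginary frequency of 312i cm-1.

B: How high is it?

A: Unless something else is named, barriers are counted from the reactant at its lowest located minimum and given in electronic energy, in the gas phase, at ωB97M-V/def2-TZVP//B3LYP-D3(BJ)/def2-SVP. The calculation finds a barrier that comes to 21.1 kcal/mol in electronic energy above the reactant at its lowest located minimum at ωB97M-V/def2-TZVP//B3LYP-D3(BJ)/def2-SVP in the gas phase. The blind forecast of 26.0 kcal/mol for the barrier in electronic energy above the reactant at its lowest located minimum at ωB97M-V/def2-TZVP//B3LYP-D3(BJ)/def2-SVP in the gas phase was 4.9 kcal/mol too high.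

B: And the step as a whole?

A: Overall it comes to a reaction energy of -0.7 kcal/mol in electronic energy between the reactant and the product, each at its lowest located minimum at ωB97M-V/def2-TZVP//B3LYP-D3(BJ)/def2-SVP in the gas phase.

B: Next, the new bond.

A: The closed ring comes with an N1-N4 distance of 1.35 Å at the product end of the path. The optimised transition state has an N1-N4 distance of 1.92 Å at the transition state. The forecast of 1.98 Å for N1-N4 was 0.06 Å too long, which counts as a hit.

B: What do the electrons do on the way there?

A: The bond orders are of Wiberg's kind, in the IAO basis and the charges are IAO charges, at B3LYP-D3(BJ)/def2-SVP. The path starts with a charge of -0.31 e on N1 at the reactant end of the path, and the saddle point has a charge of -0.16 e on N1 at the transition state. The other end of the new bond starts with a charge of -0.12 e on N4 at the reactant end of the path, and the saddle point has a charge of -0.08 e on N4 at the transition state.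

B: And the bonds of the azide and the ring?

A: The transition state shows a bond order of 0.50 for N1-N4, a bond order of 1.22 for C3-N7 and a bond order of 2.05 for N8-N4. N1-N4 has covered 41% of the way to its product bond order.

B: Where does that put the transition state?

A: The blind forecast that the transition state would be central holds: the transition state is central.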